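`C[C:7]#[C:8]C.CCC[S:2][OH:3]>>CCC[S@:2](/[C:8](C)=[CH:7]/C)=[O:3]`

`C[C:7]#[C:8]C.Fc1c(F)c(F)c([S:2][OH:3])c(F)c1F>>C/[CH:7]=[C:8](\C)[S@:2](c1c(F)c(F)c(F)c(F)c1F)=[O:3]`

The two reactions shown share their class: either one, taken from left to right as drawn, is a syn addition of a sulfenic acid to an alkyne over five centres, giving the vinyl sulfoxide.

The single change between the two drawings is the group on S2: the propyl member has a straight chain of three carbons there, and the pentafluorophenyl member has a benzene ring bearing five fluorines. Each left-hand side holds two separate molecules. One is the same alkyne in both members, with a triple bond between C7 and C8 and a methyl group on each of those two carbons. The other is the sulfenic acid of that member, in which the atoms run from the group through S2 and O3 to H3. Each right-hand side holds one molecule, the vinyl sulfoxide. In both members, the right-hand side has two bonds that the left-hand side does not have: the new bond C7-H3 and the new bond C8-S2. The bond O3-H3 is lost. C7-C8 is drawn as a double bond on the right-hand side, and the sulfur-oxygen bond, drawn single on the left, is drawn double on the right. The changed group is bonded to S2 through one of its carbons on both sides. S2 is an atom whose bonds change, with O3 as its partner on the left and both O3 and C8 on the right. The group therefore sits directly on a reacting atom in both members.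

Lower means further towards the negative; at 1.0 kcal/mol or less apart, two reaction energies are too close to call; only the kind of energy changes; level and medium stay B3LYP-D3(BJ)/def2-SVP and the gas phase; right-hand side less left-hand side, taken between the separate, relaxed molecules of the two sides: that is either member's reaction energy; structures are not part of the comparison: reactants and products are those of B3LYP-D3(BJ)/def2-SVP, and so are the harmonic frequencies; each free energy is that of ideal gases at 1 atm and 298.15 K; both reactions join two molecules into one; the entropy lost with the free motion of two molecules enters only the free energy, with a plus sign.

In electronic energy, -23.3 kcal/mol is computed as the reaction energy of the propyl member, -19.3 kcal/mol as that of the pentafluorophenyl member; the difference comes to 4.0 kcal/mol, and the lower value belongs to the propyl member.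

The reaction energies in free energy are -7.8 kcal/mol (the propyl member) and -5.0 kcal/mol (the pentafluorophenyl member); the two differ by 2.8 kcal/mol, with the propyl member the lower.

The difference, the pentafluorophenyl member's reaction energy less the propyl member's, is what a formal exchange would cost or give: the pentafluorophenyl member's reaction forwards together with the propyl member's backwards.

From electronic energy to free energy, +15.5 kcal/mol is the shift of the propyl member's reaction energy and +14.3 kcal/mol that of the pentafluorophenyl member's; that takes the difference from +4.0 kcal/mol to +2.8 kcal/mol: a change of 1.2 kcal/mol.

For this class the count runs over 279 pairs, which draw on 200 reactions: a pair's difference changes by a median of 0.4 kcal/mol, against 14.5 kcal/mol for a reaction energy alone, both as sizes; in eight pairs out of ten the change is 0.7 kcal/mol or less; 191 pairs can be ranked in electronic energy, and in free energy the ranking is unchanged in 178, reversed in none and lost, as too close, in 13; this pair was itself counted for the class.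

Looking ahead to the next pair of this class, carry the difference in electronic energy over unchanged; eight times out of ten the difference in free energy lies within 0.7 kcal/mol of that; the lower member stays the lower in 178 of 191 pairs that can be ranked; a difference changes by 0.4 kcal/mol in the median, a reaction energy on its own shifts by 14.5 kcal/mol: at least twice as much; whether the harmonic treatment is right in itself, these counts do not say.

In this pair the difference changes by 1.2 kcal/mol, outside the rule's 0.7 kcal/mol; in electronic energy as in free energy, the lower reaction energy belongs to the propyl member.

How often such an estimate holds was counted on some computed cases of the class; for further cases it may hold less often.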